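Which bonds change in the step `C(C(=C)[C@@H](Cc1c([c:9]c(c(c1O)C=O)C)OC[CH:5]=[CH2:3])O)CC1CCCCC1>>C1CCC(CCC(=C)[C@@H](Cc2c3[c:9]([CH2:3][CH:5]CO3)c(c(c2O)C=O)C)O)CC1`, what does its transition state look like, and how high is its barrier?

C3-C9 forms, and no bond breaks as drawn. C3-C5 becomes single. C9 is the ring carbon that carries no substituent, and it stands between the ring carbon bearing the methyl group and the ring carbon bearing the ether oxygen. C3 is the terminal methylene carbon of the allyl group. C5 is the inner carbon of that group, bonded to the methylene group on the oxygen. The allyl group and C9 belong to one molecule, on neighbouring ring positions, so a ring closes. In the product, C5 carries the unpaired electron and C9 bears the new bond to C3. The formyl group, the two hydroxyl groups and the side chain with the cyclohexyl ring hold none of the labelled atoms. As drawn, the step is a closure of a six-membered ring by an aryl radical onto an allyl group.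

How far apart are C3 and C9 in the transition structure, and what length does C3-C5 have there? The optimised structure shows C3-C9 measuring 2.29 Å in the transition structure, alongside C3-C5 at 1.34 Å in the transition state. Beside these stand C3-C5 at 1.32 Å at the reactant end and C3-C5 at 1.48 Å at the product end of the path. The new bond comes to C3-C9 at 1.52 Å in the path's last minimum.

What is the barrier, and where does the step finish? For the energies, gas-phase electronic energy is meant, counted from the minimum on the reactant side. The neural network potential OrbMol v2 produced both energies and geometries. The computation returns an 8.8 kcal/mol barrier. The closure of the ring comes with a reaction energy that comes to -36.6 kcal/mol from one end of the path to the other. The path began from a single initial conformer. The potential was built to copy ωB97M-V/def2-TZVPD.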